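`CCC[CH2:2][C:8](=[O:3])[N-:9][N+:4](C)(C)C`

How far does one oxygen atom in the group on C2 move this rearrangement?

The propyl member is `CCC[CH2:2][C:8](=[O:3])[N-:9][N+:4](C)(C)C>>CCC[CH2:2][N:9]=[C:8]=[O:3].C[N:4](C)C`, and the methoxymethyl member is `COC[CH2:2][C:8](=[O:3])[N-:9][N+:4](C)(C)C>>COC[CH2:2][N:9]=[C:8]=[O:3].C[N:4](C)C`. In each, C2 starts on the carbonyl carbon C8 and ends on N9: C2-N9 forms, C2-C8 breaks, and N9-N4 breaks in the same step, releasing trimethylamine.

What has been changed, and where does it stand? The group on C2 differs in one atom: the second atom out from C2 is a methylene carbon in the propyl member and an oxygen in the methoxymethyl member. That group hangs directly on C2, an atom that loses one bond and gains another. Three questions stay open: what happens to the barrier, how the bonds stand at the transition state, and where the step ends.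

The barrier comes up for inspection now. The level is ωB97M-V/def2-TZVP//B3LYP-D3(BJ)/def2-SVP in the gas phase, the energies are given in electronic energy and a barrier is counted from the reactant at its lowest located minimum, unless something else is named. In the calculation, going from the propyl member to the methoxymethyl member raises the barrier in electronic energy above the reactant at its lowest located minimum at ωB97M-V/def2-TZVP//B3LYP-D3(BJ)/def2-SVP in the gas phase by 2.2 kcal/mol, from 37.2 kcal/mol to 39.4 kcal/mol.

Where on the path does the transition state stand? Charges are IAO charges and bond orders are Wiberg bond orders in the IAO basis, at B3LYP-D3(BJ)/def2-SVP. For the position of the saddle point, the transition state is central in both members.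

The change stands on C2. The bond to ask about next is the new one at that atom, C2-N9, set against N9-N4. At the transition state of the propyl member, C2-N9 is less advanced than N9-N4, and at the transition state of the methoxymethyl member, N9-N4 is further along than C2-N9.

What about the breaking bond at the same atom, C2-C8? N9-N4 is further along than C2-C8 at the transition state of the propyl member, and N9-N4 is further along than C2-C8 at the transition state of the methoxymethyl member.

What charge does the atom bearing the change hold at this point? The calculation places -0.19 e on C2 at the transition state of the propyl member, and -0.21 e on C2 at the transition state of the methoxymethyl member.

What of the remaining measures at the saddle point? The two members are about the same in the mean share of their change in bond order that the three forming and breaking bonds have made, the charge on C8, the charge on N9, the charge on N4 and the synchronicity, all at the transition state.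

Where does the step end, once the products have separated? By calculation, the reaction energy in electronic energy between the separate, relaxed molecules of the two sides at ωB97M-V/def2-TZVP//B3LYP-D3(BJ)/def2-SVP in the gas phase for the propyl member, -14.6 kcal/mol, is higher than that for the methoxymethyl member, -15.8 kcal/mol.

And the barriers from the method that supplied the geometries? Computed directly, the barrier in electronic energy above the reactant at its lowest located minimum at B3LYP-D3(BJ)/def2-SVP in the gas phase for the methoxymethyl member, 35.8 kcal/mol, is higher than that for the propyl member, 33.3 kcal/mol.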